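`COc1ccc([C:7]2=[C:2](Cl)[CH2:5][O:6][C:4](=O)[CH2:9]2)cc1`

A: Two bonds have to break in this step, C9-C4 and C5-O6: `COc1ccc([C:7]2=[C:2](Cl)[CH2:5][O:6][C:4](=O)[CH2:9]2)cc1>>COc1ccc([C:7]([C:2](Cl)=[CH2:5])=[CH2:9])cc1.O=[C:4]=[O:6]`.

B: Read the ring for me.

A: C7, C2, C5, O6, C4 and C9 make a six-membered ring. C7 carries the methoxyphenyl group, C2 carries the chlorine, and C4 carries a carbonyl oxygen outside the ring. As drawn, C7-C2 is the ring's double bond, and C5 and C9 are its two methylene carbons.

B: Then the two breaks cut the ring into two fragments.

A: Yes. O6 and C4 leave with the carbonyl oxygen as carbon dioxide, and C5, C2, C7 and C9 stay joined as a chain that keeps the chlorine and the methoxyphenyl group.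

B: The drawn bonds inside have to shift as well.

A: They do. C7-C2 drops to a single bond, and C9-C7 and C2-C5 each rise to a double bond. O6-C4 rises to a double bond too.

B: So C5 ends as a terminal methylene beside the carbon with the chlorine, and C9 as a terminal methylene beside the carbon with the methoxyphenyl group.

A: As drawn, from left to right, this step is a retro-hetero-Diels-Alder loss of carbon dioxide from a 3,6-dihydro-2-pyranone to a diene.

B: Now to the path, and the conventions behind its numbers.

A: The level is B3LYP-D3(BJ)/def2-SVP in the gas phase and the energies are given in electronic energy, unless something else is named; a barrier is counted from the minimum at the reactant end of the path. By bond order is meant the Wiberg bond order in the IAO basis, by charge the IAO charge. Look at C9-C4 and C5-O6. 3% into the stretch of the path in which the bonds change, the electronic energy at B3LYP-D3(BJ)/def2-SVP in the gas phase stands at 13.2 kcal/mol above the minimum at the reactant end of the path; C9-C4 is 1.52 Å long (bond order 0.94), C5-O6 is 1.61 Å long (0.84).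

B: Do C9-C4 and C5-O6 change together or one after the other?

A: Along the path C5-O6 changes before C9-C4. Along the path the bonds change in one stage. C5-O6 is half changed at 36% of the stretch of the path in which the bonds change, and C9-C4 is half changed at 65% of that stretch.

B: Where does the transition state lie?

A: The transition state lies at 51% of that stretch. Judged by how far the bond changes have come, the transition state is central.

B: Which of C5-O6 and C9-C4 has come further there?

A: At the transition state, C5-O6 is further along than C9-C4. 51% into the stretch of the path in which the bonds change, the electronic energy at B3LYP-D3(BJ)/def2-SVP in the gas phase stands at 37.3 kcal/mol above the minimum at the reactant end of the path; C9-C4 is 1.70 Å long (bond order 0.69), C5-O6 is 2.26 Å long (0.25).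

B: How high is the barrier?

A: The calculation finds a barrier in electronic energy above the minimum at the reactant end of the path at B3LYP-D3(BJ)/def2-SVP in the gas phase that comes to 37.3 kcal/mol. Beside it stands a barrier in electronic energy above the minimum at the reactant end of the path at ωB97M-V/def2-TZVP//B3LYP-D3(BJ)/def2-SVP in the gas phase that comes to 44.0 kcal/mol.

B: And C9-C4 and C5-O6 further along the path?

A: 96% into the stretch of the path in which the bonds change, the electronic energy at B3LYP-D3(BJ)/def2-SVP in the gas phase stands at 18.6 kcal/mol above the minimum at the reactant end of the path; C9-C4 is 2.30 Å long (bond order 0.10), C5-O6 is 2.58 Å long (0.02). The point at 96% of that stretch is not the path's end: its energy stands 20.2 kcal/mol above the minimum at the product end of the path. The step has a reaction energy in electronic energy between the minima at the two ends of the path at B3LYP-D3(BJ)/def2-SVP in the gas phase that comes to -1.6 kcal/mol.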